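A forecaster given the structures, the bonds that change, the level, the medium and the question asked, and no number of the calculation, had this reaction to read: `N#Cc1c(OC[C@@H](C[N:7]2C[C@@H](Cc3ccccc3)CC2)O)cccc1Cl.[CH3:2][Cl:8]>>N#Cc1c(Cl)cccc1OC[C@H](O)C[N@@+:7]1([CH3:2])CC[C@H](Cc2ccccc2)C1.[Cl-:8]`. The drawing shows a substitution of halide by a tertiary amine. On the left stand two molecules with no formal charge: the substrate with its ring nitrogen N7, and the chloromethane with its methyl carbon C2 and its chlorine Cl8. On the right N7 carries a positive formal charge and four carbon substituents, and Cl8 stands alone as chloride. N7-C2 forms and C2-Cl8 breaks. The side chain on N7 bears a hydroxyl group, and the ring bears a benzyl group. What the forecaster could not see was the height of the barrier or the length of either bond at the saddle point.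

The forecaster reasoned that this charge separation would be costly, with only the mutual attraction of the developing ions and nearby polar groups to stabilise them. It reasoned that N7 should be a fairly good nucleophile with its substituents tied back in the ring. The forecaster reasoned that the hydroxyl group could swing round to the departing chloride, which should lower the barrier. The large polarisable substrate should help to stabilise the charge as well. The forecaster concluded that these effects would combine into one figure for the barrier. The carbon-chlorine bond would be stretched beyond its length in the reactant. The forming N7-C2 bond should remain longer than in the product.

Behind the energies and structures stands OrbMol v2 (a neural network potential). Gas-phase free energy (Grimme's treatment of low modes, at 298 K and 1 atm) is meant, counted from the complex of the two partners, save where noted. For the step as drawn, the calculation finds a barrier that comes to 29.5 kcal/mol. The blind forecast of 25.0 kcal/mol for the barrier was 4.5 kcal/mol too low. The path began from a single initial conformer.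

Charges and Wiberg bond orders were taken from GFN2-xTB. On the chlorine side, the optimised structures show a C2-Cl8 length of 1.79 Å at the start of the path and C2-Cl8 at 2.31 Å at the saddle point. The forecast of 2.40 Å for C2-Cl8 was 0.09 Å too long. The saddle point has C2-Cl8 with a bond order of 0.52, beside N7-C2 with a bond order of 0.41. The three reacting atoms form an angle N7-C2-Cl8 of 177° at the saddle. The substrate has given up charge at the saddle point, and the chloromethane has taken up charge at the transition state. On the nitrogen side, the calculation sets N7-C2 at 1.97 Å in the transition state beside N7-C2 at 1.50 Å at the end of the path. The blind forecast of 1.98 Å for N7-C2 at the transition state was 0.01 Å too long. The potential aims to copy ωB97M-V/def2-TZVPD.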